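What sits on the reacting atoms? The reaction as drawn says so: `C1CC1[N+:1](=[CH2:3])[O-:9].C[C:7](C)=[CH:8]C(F)(F)F>>C[C:7]1(C)[CH2:3][N:1](C2CC2)[O:9][C@H:8]1C(F)(F)F`. N1 carries a cyclopropyl group and the formal positive charge, and O9 carries the formal negative charge. C3 is a methylene end with two hydrogens. On the alkene, C7 bears two methyl groups, and C8 bears one hydrogen and the trifluoromethyl group. The step drawn here, read from left to right, is a 1,3-dipolar cycloaddition of a nitrone to an alkene. Two bonds form, C3-C7 and O9-C8, and the drawn product holds a five-membered ring of N1, O9, C8, C7 and C3. In that ring C7 is a quaternary carbon. The saddle point in question is the endo one, with the trifluoromethyl group as reference.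

What could be said before any calculation? The forecaster reasoned that the trifluoromethyl group would polarise the alkene and leave C8 suited to the oxygen end, which is probably mistaken, as that polarisation tends to make C7 the electrophilic carbon. On the forecaster's premise, the gem-dimethyl carbon C7 should be the more electron-rich end and should pair with C3, though the richer end is probably C8. Building a quaternary centre at C7 should raise the barrier. The forecaster thought that the lowered orbital energies of the alkene would partly make up for that cost. For the whole reaction, two pi bonds would be traded for two sigma bonds, which should make the step exothermic. The quaternary centre and the lost substitution on the alkene should temper that gain.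

What has to be fixed before a barrier means anything at all? Here the level is ωB97M-V/def2-TZVP//B3LYP-D3(BJ)/def2-SVP in the gas phase, energies are told in electronic energy and a barrier is measured from the separated molecules, save where something else is named. For this step the calculation gives an 18.8 kcal/mol barrier at ωB97M-V/def2-TZVP//B3LYP-D3(BJ)/def2-SVP in the gas phase, in electronic energy, above the separated molecules. Turning to that height: the blind forecast of 16.0 kcal/mol for the barrier in electronic energy above the separated molecules at ωB97M-V/def2-TZVP//B3LYP-D3(BJ)/def2-SVP in the gas phase lies 2.8 kcal/mol under the calculated value.

But a barrier is a difference, and what is it a difference from? The two partners also meet in a complex, a minimum of its own at the reactant end of the path. With the complex as zero, the step has a 19.5 kcal/mol barrier at ωB97M-V/def2-TZVP//B3LYP-D3(BJ)/def2-SVP in the gas phase, in electronic energy, above the complex of the two partners. How far apart do the two zeros lie? Counted from the complex of the two partners the barrier in electronic energy at B3LYP-D3(BJ)/def2-SVP in the gas phase is 2.4 kcal/mol higher than counted from the separated molecules. The depth of the complex is no sharp number here: in a double-zeta basis close partners borrow each other's basis functions, and that lowers both the complex and the transition state by a few kcal/mol against the separated molecules.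

The next thing to ask is what the method does while the geometries stay fixed. With the saddle point and the minima on both sides kept as optimised at B3LYP-D3(BJ)/def2-SVP, the barrier in electronic energy above the separated molecules in the gas phase comes to 12.5 kcal/mol at B3LYP-D3(BJ)/def2-SVP, 19.0 kcal/mol at B3LYP-D3(BJ)/def2-TZVP, 14.3 kcal/mol at M06-2X/6-31G(d) and 18.8 kcal/mol at ωB97M-V/def2-TZVP. How far does each change of level move the number? In electronic energy in the gas phase, the change from B3LYP-D3(BJ)/def2-SVP to B3LYP-D3(BJ)/def2-TZVP//B3LYP-D3(BJ)/def2-SVP raises the barrier, counted from the separated molecules, by 6.5 kcal/mol. Next to it, in electronic energy in the gas phase, the change from B3LYP-D3(BJ)/def2-SVP to M06-2X/6-31G(d)//B3LYP-D3(BJ)/def2-SVP raises the barrier, counted from the separated molecules, by 1.8 kcal/mol.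

Where does the step lead? The calculation reports a reaction energy of -18.9 kcal/mol at B3LYP-D3(BJ)/def2-SVP in the gas phase, in electronic energy, between the minima at the two ends of the path. The step shows a reaction energy of -23.8 kcal/mol at ωB97M-V/def2-TZVP//B3LYP-D3(BJ)/def2-SVP in the gas phase, in electronic energy, between the minima at the two ends of the path. It also shows a reaction energy of -33.1 kcal/mol at ωB97M-V/def2-TZVP//B3LYP-D3(BJ)/def2-SVP in the gas phase, in electronic energy, between the separate, relaxed molecules of the two sides. The blind forecast of -26.0 kcal/mol for the reaction energy in electronic energy between the separate, relaxed molecules of the two sides at ωB97M-V/def2-TZVP//B3LYP-D3(BJ)/def2-SVP in the gas phase lies 7.1 kcal/mol over the calculated value.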